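`Fc1c(F)c(F)c([C:5]([CH:10]=[C:4]=[O:3])=[O:1])c(F)c1F.[CH2:6]=[O:7]>>Fc1c(F)c(F)c([C:5]2=[CH:10][C:4](=[O:3])[O:7][CH2:6][O:1]2)c(F)c1F`

`Br[C:5]([CH:10]=[C:4]=[O:3])=[O:1].[CH2:6]=[O:7]>>Br[C:5]1=[CH:10][C:4](=[O:3])[O:7][CH2:6][O:1]1`

The two reactions shown share their class: either one, taken from left to right as drawn, is a [4+2] cycloaddition of an alpha-oxoketene with a carbonyl compound to a 1,3-dioxin-4-one.

The two reactions differ in the group on C5: the pentafluorophenyl member carries a pentafluorophenyl ring there, the bromo member a bromine atom. The left-hand side of each holds two separate molecules. One is the alpha-oxoketene, an open chain in which C5 is double-bonded to O1 and single-bonded to C10, C10 is double-bonded to C4, and C4 is double-bonded to O3. The other is formaldehyde, with its double bond C6-O7. The right-hand side holds one molecule, a six-membered ring that runs O1, C5, C10, C4, O7, C6 and back to O1, with O3 as a carbonyl oxygen on C4. Two bonds form in either member: O1-C6 joins the oxygen on C5 to the methylene carbon, and C4-O7 joins the ketene carbon to the formaldehyde oxygen. No connection between atoms is gone on the right-hand side. O1-C5 drops to a single bond, C10-C4 drops to a single bond and C6-O7 drops to a single bond, while C5-C10 rises to a double bond. On both sides the changed group is attached to C5, itself an atom whose bonds change. The bromine atom is bonded directly to C5. In the pentafluorophenyl member a ring carbon is bonded to C5, and the five fluorine atoms stand on the other ring carbons, further off.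

Neither the kind of energy nor the medium changes: each number is an electronic reaction energy in the gas phase; the four numbers rest on the structures optimised at B3LYP-D3(BJ)/def2-SVP; right-hand side less left-hand side, taken between the separate, relaxed molecules of the two sides: that is either member's reaction energy; a difference of 1.0 kcal/mol or less is too close to call; above that, the lower reaction energy is the more negative or less positive one.

Taken at B3LYP-D3(BJ)/def2-SVP, the reaction energy is -36.5 kcal/mol in the pentafluorophenyl member's case and -23.9 kcal/mol in the bromo member's: a difference of 12.6 kcal/mol, and the pentafluorophenyl member lies lower.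

At B3LYP-D3(BJ)/def2-TZVP the pentafluorophenyl member shows a reaction energy of -30.3 kcal/mol, the bromo member one of -17.8 kcal/mol, so that the pentafluorophenyl member lies 12.5 kcal/mol lower.

Run the bromo member's reaction forwards and the pentafluorophenyl member's backwards, on paper: the energy of that exchange is the bromo member's reaction energy less the pentafluorophenyl member's.

From B3LYP-D3(BJ)/def2-SVP to B3LYP-D3(BJ)/def2-TZVP, +6.2 kcal/mol is the shift of the pentafluorophenyl member's reaction energy and +6.1 kcal/mol that of the bromo member's; the difference between the two changes by 0.1 kcal/mol, from +12.6 kcal/mol to +12.5 kcal/mol.

For 828 counted pairs from 470 reactions of the class, the median shift of a reaction energy is 7.5 kcal/mol in size, the median change of a difference 0.5 kcal/mol; eight in ten differences change by 1.0 kcal/mol or less; ranking is possible at B3LYP-D3(BJ)/def2-SVP for 555 pairs: at B3LYP-D3(BJ)/def2-TZVP the ranking comes out the same in 506, opposite in none, too close to call in 49; this pair is one of the pairs counted for the class.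

If a pair is a new one of this class, no correction is applied: the difference at B3LYP-D3(BJ)/def2-SVP is taken over at B3LYP-D3(BJ)/def2-TZVP, and eight times out of ten that misses by 1.0 kcal/mol or less; in 506 of the 555 ranked pairs the lower member stays the same; a difference changes by 0.5 kcal/mol in the median, a reaction energy on its own shifts by 7.5 kcal/mol: at least twice as much; agreement between the two settings is counted; the accuracy of either level is a separate matter.

Held against that rule, this pair's difference changes by 0.1 kcal/mol, within the rule's 1.0 kcal/mol; the pentafluorophenyl member stays the lower member, at B3LYP-D3(BJ)/def2-SVP and at B3LYP-D3(BJ)/def2-TZVP.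

How often such an estimate holds was counted on some computed cases of the class; for further cases it may hold less often.

With the geometries unchanged, a better level, ωB97M-V/def2-TZVP, gives reaction energies of -35.0 kcal/mol for the pentafluorophenyl member and -24.6 kcal/mol for the bromo member.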